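Bonds to make in `F[C:2](=[CH2:9])[CH:6]=[O:8].C1CO[CH:7]=[CH:3]C1>>F[C:2]1=[CH:6][O:8][C@H:3]2CCCO[C@H:7]2[CH2:9]1`: C9-C7 and O8-C3. As drawn, from left to right, this step is a hetero-Diels-Alder reaction of a heterodiene with an alkene.

The left-hand molecule, `[CH2:9]=[C:2](F)[CH:6]=[O:8]`, is an unsaturated aldehyde. C6 is the aldehyde carbon, double-bonded to O8 and singly bonded to C2. C2 carries the fluorine and a double bond to the methylene carbon C9. The chain O8, C6, C2, C9 is the heterodiene, with O8 and C9 at its two ends. The partner, `[CH:3]1=[CH:7]OCCC1`, is a dihydropyran, a six-membered ring with one oxygen in it. Its double bond between C7 and C3 is the alkene: C7 is bonded to the ring oxygen, C3 to a ring methylene carbon, and each carries one hydrogen.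

On the right stands one bicyclic molecule, `F[C:2]1=[CH:6][O:8][C@H:3]2CCCO[C@H:7]2[CH2:9]1`. The old oxygen ring is fused at C7 and C3 to a new six-membered ring holding C2, C6, O8, C3, C7 and C9, and this new ring has a second oxygen, O8. C9-C2 drops to a single bond. C6-O8 drops to a single bond. C7-C3 drops to a single bond. C2-C6 rises to a double bond, and the fluorine sits on that double bond. C7 and C3 are stereocentres as drawn.

Electronic energies in the gas phase are used throughout; each reaction energy is taken between the separate, relaxed molecules of the two sides; both levels are run on one set of geometries, from B3LYP-D3(BJ)/def2-SVP. This step's reaction energy is -26.3 kcal/mol at B3LYP-D3(BJ)/def2-SVP and -19.7 kcal/mol at B3LYP-D3(BJ)/def2-TZVP: a shift of +6.6 kcal/mol. Over 174 counted steps of this class, the same change of level shifts the reaction energy by +7.1 kcal/mol in the median, by +6.6 kcal/mol to +7.9 kcal/mol in eight of ten; this step is among those counted and lies at the lower end of that span. Given a further step of the class, the estimate of the reaction energy at B3LYP-D3(BJ)/def2-TZVP is the value at B3LYP-D3(BJ)/def2-SVP plus 7.1 kcal/mol; the margin is 0.8 kcal/mol, that span's farthest reach from its median; the margin is on the shift between the two levels alone, not on how accurate either level is. On this step: -26.3 kcal/mol plus 7.1 kcal/mol gives -19.2 kcal/mol; at B3LYP-D3(BJ)/def2-TZVP the calculation gives -19.7 kcal/mol; 0.5 kcal/mol apart, inside the margin.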